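What can be read off the drawn structures before any number is asked for? In `C[C@@H:3](c1ccncc1)/[CH:6]=[CH:9]\[CH:2]=[CH2:8]` the carbon C3 carries four different things: a methyl group, a pyridyl ring, the hydrogen H3 and the chain that starts at C6. That chain runs over C9 and C2 to the methylene end C8. The other starting structure, `C[C@H:3](c1ccncc1)/[CH:6]=[CH:9]\[CH:2]=[CH2:8]`, has the same atoms joined in the same way and differs only in the configuration drawn at C3. These structures are mirror images, and either enantiomer can take either of the paths described below.

Which bonds have to change? In both paths H3-C3 breaks and H3-C8 forms. C3-C6 rises to a double bond, and so does C9-C2. C6-C9 drops to a single bond, and C2-C8 drops to a single bond as well. The bonds are the same, so the paths go by the names of their products: the EZ-alkenes path gives `[CH3:8]/[CH:2]=[CH:9]\[CH:6]=[C:3](/C)c1ccncc1`, the ZZ-alkenes path gives `[CH3:8]/[CH:2]=[CH:9]\[CH:6]=[C:3](\C)c1ccncc1`. What separates the two products is the arrangement of the methyl group and the pyridyl ring on the new double bond at C3.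

What would one expect from this alone? The forecaster reasoned that the group ending up cis to C9 would be pressed toward the chain while C3 flattens. It thought that a pyridyl ring in that place would have to twist and give up conjugation with the developing double bond. A methyl group there should be the milder burden, and the ring placed outward should then stay conjugated. The forecaster expected that the ZZ-alkenes path would have the lower barrier.

To test this an energy convention has to be known: unless something else is named, an energy here is an electronic energy at ωB97M-V/def2-TZVP on geometries from B3LYP-D3(BJ)/def2-SVP in the gas phase, and a barrier is counted from the reactant at its lowest located minimum. On the barriers, the blind forecast that the ZZ-alkenes path would have the lower barrier does not hold: the barrier in electronic energy above the reactant at its lowest located minimum at ωB97M-V/def2-TZVP//B3LYP-D3(BJ)/def2-SVP in the gas phase on the ZZ-alkenes path, 37.7 kcal/mol, and that on the EZ-alkenes path, 37.0 kcal/mol, are about the same.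

How large is the gap itself? According to the calculation, the barrier in electronic energy above the reactant at its lowest located minimum at ωB97M-V/def2-TZVP//B3LYP-D3(BJ)/def2-SVP in the gas phase of the EZ-alkenes path and that of the ZZ-alkenes path lie 0.7 kcal/mol apart, which counts as about the same. Does the geometry's own level separate them? There, the barrier in electronic energy above the reactant at its lowest located minimum at B3LYP-D3(BJ)/def2-SVP in the gas phase on the ZZ-alkenes path, 33.2 kcal/mol, and that on the EZ-alkenes path, 32.6 kcal/mol, are about the same.

Next, where does the hydrogen sit at each saddle point? In the optimised structures, H3-C8 at the EZ-alkenes transition state, 1.43 Å, and H3-C3, 1.43 Å, are about the same, and H3-C8 at the ZZ-alkenes transition state, 1.44 Å, and H3-C3, 1.45 Å, are about the same. Lengths alone do not tell how far a bond has changed, and for that a measure is needed: bond orders are Wiberg bond orders in the IAO basis, at B3LYP-D3(BJ)/def2-SVP. By that measure, H3-C3 and H3-C8 are about equally far along at the EZ-alkenes transition state. As to the place along the way, the transition state is central in both paths. Set side by side, the two paths are about the same in the H3-C8 distance, the H3-C3 distance, the share of its change in bond order that H3-C8 has made and the share of its change in bond order that H3-C3 has made, all at the transition state.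

Do the products tell the paths apart? For the two sides, the reaction energy in electronic energy between the separate, relaxed molecules of the two sides at ωB97M-V/def2-TZVP//B3LYP-D3(BJ)/def2-SVP in the gas phase on the ZZ-alkenes path, -4.7 kcal/mol, and that on the EZ-alkenes path, -4.8 kcal/mol, are about the same.

What remains to be said about the fork? In the computed barriers, the EZ-alkenes path and the ZZ-alkenes path lie too close to name a winner.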